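`CC[B:6](CC)[CH2:9][C:5](C(C)C)=[O:2]`

Start with the drawing. Boron B6 carries two ethyl groups and sits on the methylene carbon C9. C9 is joined to the carbonyl carbon C5, and C5 carries the carbonyl oxygen O2 and an isopropyl group. Boron and oxygen therefore sit at opposite ends of a short chain, with C9 and C5 between them. The drawn step is `CC[B:6](CC)[CH2:9][C:5](C(C)C)=[O:2]>>CC[B:6](CC)[O:2][C:5](C(C)C)=[CH2:9]`.

As drawn, from left to right, this step is a 1,3-shift of boron from carbon to oxygen in an alpha-boryl ketone.

Reading across the arrow, the B6-O2 bond forms and the B6-C9 bond breaks. In the drawing, C9-C5 rises to a double bond and C5-O2 drops to a single bond. The ethyl groups and the isopropyl group stay in place.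

The forecaster pictured boron losing carbon while it gains oxygen. The forecaster reasoned that boron has an empty orbital and that the carbonyl oxygen is a good donor. It reasoned that the two ethyl groups do little to reduce the Lewis acidity of boron. Oxygen should then reach boron easily, and the electrons of the bond to carbon should slide into the new carbon-carbon pi bond. The forecaster concluded that the climb should be easy.

The forecaster argued that a boron-oxygen bond is stronger than a boron-carbon bond. It reasoned that this gain outweighs the cost of trading a carbonyl pi bond for a weaker carbon-carbon pi bond. The forecaster expected donation from the oxygen lone pairs into the empty boron orbital to add further stabilization. The step should therefore run distinctly downhill.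

So how high is the climb? Unless something else is named, an energy here is an electronic energy at ωB97M-V/def2-TZVP on geometries from B3LYP-D3(BJ)/def2-SVP in the gas phase and a barrier is counted from the reactant at its lowest located minimum. The calculation gives a barrier that comes to 7.7 kcal/mol in electronic energy above the reactant at its lowest located minimum at ωB97M-V/def2-TZVP//B3LYP-D3(BJ)/def2-SVP in the gas phase. The blind forecast of 14.0 kcal/mol for the barrier in electronic energy above the reactant at its lowest located minimum at ωB97M-V/def2-TZVP//B3LYP-D3(BJ)/def2-SVP in the gas phase proved 6.3 kcal/mol too high.

One saddle point can be quoted in several ways, and a chemist reading the result should know which figure is meant. The vibrations come in next, and the step then has a barrier that comes to 7.2 kcal/mol in electronic energy with zero-point energy above the reactant at its lowest located minimum at ωB97M-V/def2-TZVP//B3LYP-D3(BJ)/def2-SVP in the gas phase. At B3LYP-D3(BJ)/def2-SVP in the gas phase, electronic energy with zero-point energy in place of electronic energy moves the barrier, counted from the reactant at its lowest located minimum, by 0.5 kcal/mol: the two values count as about the same. Going on, the step has a barrier that comes to 6.7 kcal/mol in enthalpy above the reactant at its lowest located minimum at ωB97M-V/def2-TZVP//B3LYP-D3(BJ)/def2-SVP in the gas phase. The next quantity on the way is a barrier that comes to 8.8 kcal/mol in free energy (harmonic, 1 atm) above the reactant at its lowest located minimum at ωB97M-V/def2-TZVP//B3LYP-D3(BJ)/def2-SVP in the gas phase. At B3LYP-D3(BJ)/def2-SVP in the gas phase, free energy (harmonic, 1 atm) in place of electronic energy raises the barrier, counted from the reactant at its lowest located minimum, by 1.1 kcal/mol. A separate treatment of the soft vibrations yields a barrier that comes to 8.1 kcal/mol in free energy (low modes after Grimme, 1 atm) above the reactant at its lowest located minimum at ωB97M-V/def2-TZVP//B3LYP-D3(BJ)/def2-SVP in the gas phase. At B3LYP-D3(BJ)/def2-SVP in the gas phase, free energy (low modes after Grimme, 1 atm) in place of electronic energy moves the barrier, counted from the reactant at its lowest located minimum, by 0.4 kcal/mol: the two values count as about the same.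

A standard state is the reference at which a free energy is quoted: a fixed concentration for a dissolved species, a fixed pressure for a gas. The other reference comes with a barrier that comes to 8.8 kcal/mol in free energy (harmonic, 1 M) above the reactant at its lowest located minimum at ωB97M-V/def2-TZVP//B3LYP-D3(BJ)/def2-SVP in the gas phase. Its partner is a barrier that comes to 8.1 kcal/mol in free energy (low modes after Grimme, 1 M) above the reactant at its lowest located minimum at ωB97M-V/def2-TZVP//B3LYP-D3(BJ)/def2-SVP in the gas phase.

Where does the step lead? The calculation finds a reaction energy of -16.9 kcal/mol in electronic energy between the reactant and the product, each at its lowest located minimum at ωB97M-V/def2-TZVP//B3LYP-D3(BJ)/def2-SVP in the gas phase. The blind forecast of -18.0 kcal/mol for the reaction energy in electronic energy between the reactant and the product, each at its lowest located minimum at ωB97M-V/def2-TZVP//B3LYP-D3(BJ)/def2-SVP in the gas phase proved 1.1 kcal/mol too low, which counts as a hit. The path has a reaction energy of -15.9 kcal/mol in electronic energy between the minima at the two ends of the path at ωB97M-V/def2-TZVP//B3LYP-D3(BJ)/def2-SVP in the gas phase. The step also has a reaction energy of -17.1 kcal/mol in electronic energy between the minima at the two ends of the path at B3LYP-D3(BJ)/def2-SVP in the gas phase.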